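`O=[c:1]1[o:8][n:3][c:5](-[c:9]2ccccc2Br)[o:7]1>>O=[C:1]=[O:8].Brc1cccc[c:9]1[N:3]=[C:5]=[O:7]`

`COCc1cccc[c:9]1-[c:5]1[n:3][o:8][c:1](=O)[o:7]1>>COCc1cccc[c:9]1[N:3]=[C:5]=[O:7].O=[C:1]=[O:8]`

Read from left to right, both reactions drawn here are of one class: each is a loss of carbon dioxide from a dioxazolone to an isocyanate (the Lossen type).

Same in the bromo member and the methoxymethyl member: the five-membered dioxazolone ring, with a benzene ring attached to it. Going round the heterocycle: C1, which also carries a carbonyl oxygen outside the ring, then O8, N3, C5, O7, and back to C1. C5 holds the benzene ring through its carbon C9. The bond changes are the same for both, so one list will do. C9-N3 forms. C9-C5 breaks, N3-O8 breaks, C1-O7 breaks. C5-O7 rises to a double bond, and O8-C1 rises to a double bond. C9 ends up on N3 in place of C5.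

The one thing changed is the substituent on the benzene ring. The bromo member has a bromine atom there; the methoxymethyl member has a methylene carrying a methoxy group, with the methylene carbon attached to the ring. In both members that group sits on the ring carbon right next to C9: ortho, on no atom that makes or breaks a bond itself, but one bond away from an atom that does.

Products, in each reaction: carbon dioxide, made of C1, O8 and the carbonyl oxygen, and an aryl isocyanate in which N3 is bonded to C9 and to C5, with O7 on C5 as the terminal oxygen. The substituent remains on the same ring carbon, now next to the carbon that bears N3.

No structure is optimised anew for the other kind of energy: geometries and harmonic frequencies are those of B3LYP-D3(BJ)/def2-SVP; the numbers compared are barriers at B3LYP-D3(BJ)/def2-SVP in the gas phase; the zero of both barriers is the reactant at its lowest located minimum; a gap is called only where it is larger than 1.0 kcal/mol; a free energy here means 298.15 K and an ideal gas at 1 atm for every molecule.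

In electronic energy one finds a barrier of 38.8 kcal/mol for the bromo member and of 41.5 kcal/mol for the methoxymethyl member; between the two lies a gap of 2.7 kcal/mol, the bromo member being the lower.

In free energy the calculation gives 34.8 kcal/mol for the bromo member and 37.3 kcal/mol for the methoxymethyl member; between the two lies a gap of 2.5 kcal/mol, the bromo member being the lower.

The bromo member's barrier moves by -4.0 kcal/mol from electronic energy to free energy, the methoxymethyl member's by -4.2 kcal/mol; the methoxymethyl member's barrier less the bromo member's makes a gap of +2.7 kcal/mol before the change and of +2.5 kcal/mol after, a move of 0.2 kcal/mol.

For the 269 pairs counted in this class, which 190 reactions make up, 4.3 kcal/mol is the median size of a barrier's move and 0.2 kcal/mol that of a gap's; eight of ten gaps move by 0.5 kcal/mol or less; the order that is called in electronic energy, in 63 pairs, stands in free energy in 36, is turned round in none and is too close to call in 27; this pair is one of those counted.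

Where a further pair of the class comes in, the gap in electronic energy stands for the gap in free energy, give or take 0.5 kcal/mol in eight cases of ten; against a gap's 0.2 kcal/mol, a barrier's own median move is 4.3 kcal/mol: twice as much or more; the 0.5 kcal/mol comes from the spread of the gaps' moves and says nothing of the error of the harmonic treatment.

For this pair the gap's move is 0.2 kcal/mol: within the 0.5 kcal/mol that covers eight cases of ten; and the order stands: the lower barrier is the bromo member's in electronic energy and in free energy.

How often such an estimate holds was counted on some computed cases of the class; for further cases it may hold less often.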